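Let us put the two molecules on the board and read them slowly. We draw the step like this: `C/[N+:5]([O-:8])=[CH:3]/c1cccc(C#N)c1.FC[C:7]#[CH:9]>>C[N:5]1[O:8][C:7](CF)=[CH:9][C@H:3]1c1cccc(C#N)c1`.

On the left, C3 is a carbon with one hydrogen and an aryl ring, and that ring carries a cyano group meta to C3. C3 shares a double bond with N5. N5 also holds a methyl group and O8, with the formal positive charge on N5 and the negative one on O8. In the partner, C7 and C9 share a triple bond. C9 carries one hydrogen, and C7 carries a fluoromethyl group.

On the right stands a ring of five atoms: N5, O8, C7, C9 and C3. Two bonds form, C3-C9 and O8-C7. C3-N5 drops to a single bond. C7 and C9 remain joined by a double bond inside the ring, and C3 is now a stereocentre.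

The step drawn here, read from left to right, is a 1,3-dipolar cycloaddition of a nitrone to an alkyne.

What do we write down as the barrier of this step? How high is the saddle point, and how far does that height move when we keep the structures and change the way the energy is evaluated?

We start from one convention. For the board, the setting, unless another is named: electronic energy, ωB97M-V/def2-TZVP//B3LYP-D3(BJ)/def2-SVP, the gas phase, with a barrier measured from the separated molecules. For the saddle point of this step, the calculation arrives at a barrier that comes to 12.6 kcal/mol in electronic energy above the separated molecules at ωB97M-V/def2-TZVP//B3LYP-D3(BJ)/def2-SVP in the gas phase.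

Now we leave every structure in place and go through the other levels. On the geometries optimised at B3LYP-D3(BJ)/def2-SVP, the saddle point's and those of the minima on both sides, the barrier in electronic energy above the separated molecules in the gas phase comes to 8.5 kcal/mol at B3LYP-D3(BJ)/def2-SVP, 13.3 kcal/mol at B3LYP-D3(BJ)/def2-TZVP, 14.4 kcal/mol at M06-2X/def2-TZVP, 7.0 kcal/mol at PBE0-D3(BJ)/def2-SVP and 12.6 kcal/mol at ωB97M-V/def2-TZVP.

Each of these can also be read as a shift. Going along the row, with B3LYP-D3(BJ)/def2-SVP as the reference, B3LYP-D3(BJ)/def2-TZVP//B3LYP-D3(BJ)/def2-SVP gives a barrier, counted from the separated molecules, that is 4.8 kcal/mol higher, in electronic energy in the gas phase. Then, with B3LYP-D3(BJ)/def2-SVP as the reference, M06-2X/def2-TZVP//B3LYP-D3(BJ)/def2-SVP gives a barrier, counted from the separated molecules, that is 5.9 kcal/mol higher, in electronic energy in the gas phase. At the end of the row, with B3LYP-D3(BJ)/def2-SVP as the reference, PBE0-D3(BJ)/def2-SVP//B3LYP-D3(BJ)/def2-SVP gives a barrier, counted from the separated molecules, that is 1.5 kcal/mol lower, in electronic energy in the gas phase.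

Where does the step lead? We turn to the ring on the right. The step shows a reaction energy of -38.2 kcal/mol in electronic energy between the minima at the two ends of the path at B3LYP-D3(BJ)/def2-SVP in the gas phase. It shows a reaction energy of -43.1 kcal/mol in electronic energy between the minima at the two ends of the path at ωB97M-V/def2-TZVP//B3LYP-D3(BJ)/def2-SVP in the gas phase.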